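`C[C:2](=[CH2:5])[CH:4](O)[OH:3]`

At the saddle point of this step the bonds change in a ring of four reacting atoms, C2, C4, O3 and C5, and the step as drawn is `C[C:2](=[CH2:5])[CH:4](O)[OH:3]>>C/[C:2]([CH2:5][OH:3])=[CH:4]\O`. The bonds that change in this step: a carbon-oxygen bond forms, a carbon-oxygen bond breaks, a carbon-carbon single bond becomes a double bond and a carbon-carbon double bond becomes a single bond; the members of its class, steps that start from one molecule, drawn from two public data sets and recomputed here, share this pattern. The class takes in which changing bonds share an atom and leaves out all else in a structure; in size the members go up to 10 non-hydrogen atoms. The reactant is a geminal diol built on a three-carbon chain with a methyl branch at its centre. C5 is a terminal methylene carbon, joined by a double bond to C2. C2 bears the methyl group and a single bond to C4. C4 carries one hydrogen and two hydroxyl groups, and O3 is the oxygen of one of them. C4 and C5 are the two ends of the chain, each bonded to C2, and C5 bears no oxygen in the reactant. The C4-O3 bond breaks and the C5-O3 bond forms, and the hydroxyl group of O3 passes from one end of the chain to the other. In the same step C5-C2 drops to a single bond and C2-C4 rises to a double bond. The product is a diol with two kinds of hydroxyl group: C4 is now an enol carbon, bearing one hydrogen and its remaining hydroxyl group, and C5 is now the methylene carbon of a primary alcohol, bearing O3. As drawn, the methyl group and the hydroxyl group on C4 lie on the same side of the new double bond. Both barriers count from the minimum at the reactant end of the path, at B3LYP-D3(BJ)/def2-SVP, with geometries and harmonic frequencies of that level, as an ideal gas at 298.15 K and 1 atm; in this class one molecule passes through the saddle point. Zero-point energy, thermal enthalpy and entropy all change on the way up; the first two changes, and minus the temperature times the third, make the electronic barrier a free energy of activation. This step's barrier: 67.8 kcal/mol in electronic energy, 65.4 kcal/mol in free energy; the correction is -2.4 kcal/mol. -2.2 kcal/mol is the median correction over 284 of the class's steps, and -3.3 kcal/mol to -0.7 kcal/mol holds four in five of them; the step told here lies inside that range. Taking 2.2 kcal/mol off the electronic barrier of each of these steps gave the one in free energy to within 1.5 kcal/mol in at least four cases in five: the margin to keep. 67.8 kcal/mol less 2.2 kcal/mol leaves 65.6 kcal/mol; computed: 65.4 kcal/mol; the gap, 0.2 kcal/mol, lies inside the margin.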